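Start with what is drawn: `C/[N+:1]([O-:6])=[CH:5]/C1CC1.O=C1OC[CH:8]=[CH:2]1>>C[N:1]1[O:6][C@@H:2]2C(=O)OC[C@@H:8]2[C@H:5]1C1CC1`. On the left, N1 carries a methyl group and O6, and C5 carries a cyclopropyl ring. The partner is a lactone with a five-membered ring. In it, C2 stands next to the carbonyl carbon, and C8 stands next to the methylene group. Which bonds must form? C5-C8 forms and O6-C2 forms, closing a ring of five atoms. C5-N1 drops to a single bond, and C8-C2 drops to a single bond. The step drawn here, read from left to right, is a 1,3-dipolar cycloaddition of a nitrone to an alkene.

What would you expect from that, with no computer at hand? The forecaster reasoned that the ester carbonyl would lower the empty orbital of the alkene and make the lactone a good partner for the nitrone. The forecaster judged that the cyclopropyl group on C5 would do little to the barrier. The forecaster reasoned that trading two pi bonds for two sigma bonds would release much energy, and that the lost conjugation and the fused rings would claw some of it back.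

Now for the energies. The setting, unless another is named: electronic energy, ωB97M-V/def2-TZVP//B3LYP-D3(BJ)/def2-SVP, the gas phase, with a barrier measured from the separated molecules. For this saddle point you get a 14.3 kcal/mol barrier in electronic energy above the separated molecules at ωB97M-V/def2-TZVP//B3LYP-D3(BJ)/def2-SVP in the gas phase. The blind forecast of 16.0 kcal/mol for the barrier in electronic energy above the separated molecules at ωB97M-V/def2-TZVP//B3LYP-D3(BJ)/def2-SVP in the gas phase was 1.7 kcal/mol too high, which counts as a hit.

Is that the only way to count? Move the zero and you have a 19.5 kcal/mol barrier in electronic energy above the complex of the two partners at ωB97M-V/def2-TZVP//B3LYP-D3(BJ)/def2-SVP in the gas phase. How far apart do the two zeros lie? Counted from the complex of the two partners the barrier in electronic energy at B3LYP-D3(BJ)/def2-SVP in the gas phase is 8.2 kcal/mol higher than counted from the separated molecules. One caution: in a basis of this size each partner borrows the other's basis functions once the two are close, which lowers the complex and the transition state by a few kcal/mol against the separated molecules (basis-set superposition).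

And the level of theory? On the geometries optimised at B3LYP-D3(BJ)/def2-SVP, the saddle point's and those of the minima on both sides, the barrier in electronic energy above the separated molecules in the gas phase comes to 7.8 kcal/mol at B3LYP-D3(BJ)/def2-SVP, 6.1 kcal/mol at PBE0-D3(BJ)/def2-SVP, 9.1 kcal/mol at ωB97X-D/def2-SVP and 14.3 kcal/mol at ωB97M-V/def2-TZVP. Taking the methods one at a time, from B3LYP-D3(BJ)/def2-SVP to PBE0-D3(BJ)/def2-SVP//B3LYP-D3(BJ)/def2-SVP the barrier, counted from the separated molecules, falls by 1.7 kcal/mol; both barriers are in electronic energy in the gas phase. On the other side, from B3LYP-D3(BJ)/def2-SVP to ωB97X-D/def2-SVP//B3LYP-D3(BJ)/def2-SVP the barrier, counted from the separated molecules, rises by 1.3 kcal/mol; both barriers are in electronic energy in the gas phase.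

What about a surrounding medium? For the polar case, the barrier, counted from the separated molecules, rises by 2.8 kcal/mol on the way from the gas phase into a conductor-like polarizable continuum model of acetonitrile, at B3LYP-D3(BJ)/def2-SVP, in electronic energy, while the barrier, counted from the separated molecules, rises by 2.6 kcal/mol on the way from the gas phase into the SMD (solvation model based on density) continuum model of acetonitrile, at B3LYP-D3(BJ)/def2-SVP, in electronic energy. You can set beside these that the barrier, counted from the separated molecules, rises by 1.6 kcal/mol on the way from the gas phase into a conductor-like polarizable continuum model of toluene, at B3LYP-D3(BJ)/def2-SVP, in electronic energy, while the barrier, counted from the separated molecules, rises by 2.4 kcal/mol on the way from the gas phase into the SMD (solvation model based on density) continuum model of toluene, at B3LYP-D3(BJ)/def2-SVP, in electronic energy.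

Where does the step lead? The step has a reaction energy that comes to -26.8 kcal/mol in electronic energy between the separate, relaxed molecules of the two sides at ωB97M-V/def2-TZVP//B3LYP-D3(BJ)/def2-SVP in the gas phase. The blind forecast of -30.0 kcal/mol for the reaction energy in electronic energy between the separate, relaxed molecules of the two sides at ωB97M-V/def2-TZVP//B3LYP-D3(BJ)/def2-SVP in the gas phase was 3.2 kcal/mol too low. The path has a reaction energy that comes to -20.5 kcal/mol in electronic energy between the minima at the two ends of the path at ωB97M-V/def2-TZVP//B3LYP-D3(BJ)/def2-SVP in the gas phase. The same path also has a reaction energy that comes to -13.7 kcal/mol in electronic energy between the minima at the two ends of the path at B3LYP-D3(BJ)/def2-SVP in the gas phase.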